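`CN(C)c1ccc([C@@H:4]2[CH:1]=[CH:5][CH2:7]2)cc1`

The bonds to make and break all lie among C4, C1, C5 and C7: `CN(C)c1ccc([C@@H:4]2[CH:1]=[CH:5][CH2:7]2)cc1>>CN(C)c1ccc(/[CH:4]=[CH:1]\[CH:5]=[CH2:7])cc1`. As drawn, from left to right, this step is an electrocyclic ring opening of a cyclobutene. The reactant is a four-membered carbon ring carrying one substituent. C4 is a saturated ring carbon: it bears one hydrogen and a benzene ring, and it is a stereocentre as drawn. The benzene ring carries a dimethylamino group on the carbon para to C4. Going round the ring from C4, the next atom is C1, which is joined by a double bond to C5. Then comes C7, a methylene carbon, and C7 is joined back to C4. C1 and C5 each bear one hydrogen. The substituent stands on C4 alone, and C1, C5 and C7 carry hydrogen and nothing else.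

Now the changes. C4-C7 breaks, and the ring opens at that point. It is the one bond lost outright, and no bond forms between atoms that were unbonded in the reactant. C1-C5 drops to a single bond. C4-C1 rises to a double bond, and C5-C7 rises to a double bond. The product is an open chain of four carbons in which the stereocentre at C4 is gone: C4 is now a doubly bonded carbon bearing its hydrogen and the benzene ring, and C7 is a methylene end. Across the new C4-C1 double bond, the benzene ring and C5 stand cis as drawn.

Both barriers count from the reactant at its lowest located minimum, at B3LYP-D3(BJ)/def2-SVP in the gas phase, with geometries and harmonic frequencies of that level; in this class one molecule passes through the saddle point. Zero-point energy is what a molecule's vibrations keep at absolute zero; a barrier takes in its change from starting point to saddle point. This reaction's barrier: 35.6 kcal/mol in electronic energy, 33.7 kcal/mol with zero-point energy; the correction is -1.9 kcal/mol. 208 reactions of the class are counted: their median correction is -1.8 kcal/mol, and four of five run from -2.1 kcal/mol to -1.6 kcal/mol. Taking 1.8 kcal/mol off the electronic barrier of each of these reactions gave the one with zero-point energy to within 0.3 kcal/mol in at least four cases in five: the margin to keep. Here: 35.6 kcal/mol less 1.8 kcal/mol leaves 33.8 kcal/mol, against 33.7 kcal/mol computed: 0.1 kcal/mol apart, inside the margin.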